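Two new bonds have to be made in the step `C/[CH:7]=[CH:6]/[CH:9]=[CH:1]/C.C[CH:4]=[S:5]>>C[C@@H:7]1[CH:6]=[CH:9][C@H:1](C)[S:5][C@@H:4]1C`: C7-C4 forms and C1-S5 forms. In the same step C4-S5 drops to a single bond, C7-C6 and C9-C1 each drop to a single bond, and C6-C9 rises to a double bond. The step drawn here, read from left to right, is a hetero-Diels-Alder reaction of a diene with a thiocarbonyl compound. The two ends of the diene `C/[CH:7]=[CH:6]/[CH:9]=[CH:1]/C`, C7 and C1, each carry a methyl group, and C4 of the partner `C[CH:4]=[S:5]` carries one as well. C7, C6, C9, C1, S5 and C4 make up the six-membered ring of the product, in which S5 stands between C1 and C4. The transition state of the calculation is endo, with methyl as the reference group.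

How high does this saddle point lie, and above what zero? Does its height remain one number when the structures stay and the level of theory changes? Unless the sentence names something else, read every energy as electronic energy at ωB97M-V/def2-TZVP on geometries from B3LYP-D3(BJ)/def2-SVP in the gas phase and every barrier as measured from the separated molecules. On that footing the calculation arrives at a barrier that comes to 9.6 kcal/mol in electronic energy above the separated molecules at ωB97M-V/def2-TZVP//B3LYP-D3(BJ)/def2-SVP in the gas phase.

That figure is one of several for the same saddle point. One set of structures, the saddle point and the minima on both sides as optimised at B3LYP-D3(BJ)/def2-SVP, gives a barrier in electronic energy above the separated molecules in the gas phase of 3.8 kcal/mol at B3LYP-D3(BJ)/def2-SVP, 6.4 kcal/mol at B3LYP-D3(BJ)/def2-TZVP, 8.7 kcal/mol at ωB97X-D/def2-SVP and 9.6 kcal/mol at ωB97M-V/def2-TZVP. Each of the other figures can also be read against the level that produced the geometries. In electronic energy in the gas phase, the change from B3LYP-D3(BJ)/def2-SVP to B3LYP-D3(BJ)/def2-TZVP//B3LYP-D3(BJ)/def2-SVP raises the barrier, counted from the separated molecules, by 2.6 kcal/mol. The same reference serves for the next comparison. In electronic energy in the gas phase, the change from B3LYP-D3(BJ)/def2-SVP to ωB97X-D/def2-SVP//B3LYP-D3(BJ)/def2-SVP raises the barrier, counted from the separated molecules, by 4.9 kcal/mol.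

Where does the step lead? It closes on the ring `C[C@@H]1C=C[C@H](C)S[C@@H]1C`. The path shows a -30.8 kcal/mol reaction energy in electronic energy between the minima at the two ends of the path at B3LYP-D3(BJ)/def2-SVP in the gas phase. The same path shows a -36.2 kcal/mol reaction energy in electronic energy between the minima at the two ends of the path at ωB97M-V/def2-TZVP//B3LYP-D3(BJ)/def2-SVP in the gas phase.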